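Which bonds change in the step `[H]/N=[CH:9]/[N:8](C)[CH:1]=O>>C[N:8]=[C:9]=N.O=[CH2:1]`, and how high is its barrier?

C1-H9 has to form, C9-H9 and N8-C1 have to break, and N8-C9 rises to a double bond. A class means here the same pattern of bonds that form, break or change their order, between the same elements; its members are steps of two public data sets, computed anew.

The reactant `[H]/N=[CH:9]/[N:8](C)[CH:1]=O` is a single open-chain molecule, an amidine, and it is neutral as drawn, as are both products. Its carbon C9 carries the hydrogen H9, a double bond to a terminal nitrogen and a single bond to N8. That terminal nitrogen carries one hydrogen of its own, and its bond to C9 is drawn double on both sides of the reaction. N8 has three single bonds: to C9, to the formyl carbon C1 and to a methyl group. None of the bonds inside the methyl group change. C1 carries its own hydrogen and a double bond to oxygen, and this carbon-oxygen bond is drawn double on both sides as well. C1 and C9 are not bonded to each other in the reactant: N8 stands between them. H9 is the one atom that passes from one carbon to the other. At the saddle point the reacting atoms C1, H9, C9 and N8 form a ring of four atoms. Neither side of the reaction holds a ring as drawn.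

One molecule gives two. The products are `C[N:8]=[C:9]=N`, a carbodiimide in which C9 bears two double bonds, one to N8 and one to the terminal nitrogen, and `[CH2:1]=O`, formaldehyde, in which C1 bears the former H9 beside its own hydrogen and the oxygen.

Barriers from the minimum at the reactant end of the path, in electronic energy, in the gas phase, on geometries optimised at B3LYP-D3(BJ)/def2-SVP. Between B3LYP/def2-SVP and B3LYP-D3(BJ)/def2-SVP this step's barrier moves by +0.5 kcal/mol: from 82.7 kcal/mol to 83.2 kcal/mol. Over 86 steps of the class, computed alike, that change has a median of -0.3 kcal/mol; its middle eight tenths run from -0.7 kcal/mol to +0.2 kcal/mol: this step lies over the upper end of that span. The class's median move, -0.3 kcal/mol, is small: what counts on a next step of this class computed alike is the allowance: the barrier at B3LYP/def2-SVP with the median added came within 0.5 kcal/mol of the barrier at B3LYP-D3(BJ)/def2-SVP in eight of ten or more of these steps. For this step the sum is 82.4 kcal/mol and the barrier at B3LYP-D3(BJ)/def2-SVP 83.2 kcal/mol: 0.8 kcal/mol apart, outside the allowance; with nothing added the two barriers lie 0.5 kcal/mol apart; this step is one of the 86 steps counted.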